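`CC(C)[C:10]1=[CH:5][C@@H:1]2[CH2:11][CH2:4][C@H:8]1[C:2](C#N)=[C:7]2C#N`

A cyano group sits on each of C2 and C7 and an isopropyl group sits on C10 in the reaction under discussion, `CC(C)[C:10]1=[CH:5][C@@H:1]2[CH2:11][CH2:4][C@H:8]1[C:2](C#N)=[C:7]2C#N>>CC(C)[c:10]1[cH:5][cH:1][c:7](C#N)[c:2](C#N)[cH:8]1.[CH2:11]=[CH2:4]`. C2 and C7 are the two ends of one double bond, and C10 is one end of a second double bond, whose other end, C5, carries a hydrogen. C1 and C8 are the bridgehead carbons, each with one hydrogen, and three two-carbon bridges span them: C5 and C10, C7 and C2, and the two methylene carbons C11 and C4, joined by a single bond. Each bridgehead thus stands next to both unsaturated bridges: C8 has the isopropyl-bearing C10 and the cyano-bearing C2 as neighbours, while C1 has the cyano-bearing C7 and C5, which bears hydrogen alone. The six carbons C1, C5, C10, C8, C2 and C7 form a six-membered ring as drawn, with two double bonds in it and the bridgeheads as its two saturated positions. The right-hand side of the reaction holds that same ring with no saturated position left, and beside it stands ethylene, made of C4 and C11. To get there, two bonds must break, C1-C11 and C8-C4, one at each bridgehead, and no new bond appears between atoms that were apart. Every other change is a change of order between atoms already joined. The substituents keep their carbons: the two cyano groups remain on the neighbouring ring atoms C2 and C7, and the isopropyl group on C10 now stands para to C7. The question for this step is the height of the barrier to breaking C1-C11 and C8-C4.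

Each number in a solvent rests on single points at the gas-phase geometries, in electronic energy at B3LYP-D3(BJ)/def2-SVP, and is set against the gas phase; the barrier is counted from the minimum at the reactant end of the path; up to 0.5 kcal/mol counts as about the same. The calculation gives this step a barrier of 31.2 kcal/mol in the gas phase. Acetonitrile lowers the barrier by 1.3 kcal/mol in the conductor-like model and lowers it by 0.6 kcal/mol in SMD. Toluene lowers the barrier by 0.6 kcal/mol in the conductor-like model and raises it by 0.3 kcal/mol in SMD: the second counts as about the same as in the gas phase. Acetonitrile leaves the barrier 0.7 kcal/mol below where toluene leaves it, both in the conductor-like model.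

The charges are IAO charges. The labelled atoms are the eight carbons of the two bridgeheads and the three bridges: C1-C11 and C8-C4 break, C4-C11 rises to a double bond, C1-C5, C1-C7, C10-C8 and C8-C2 gain double-bond character, and the drawn double bonds C5-C10 and C2-C7 lose double-bond character. The labelled atoms bear about as much charge, whatever its sign, at the transition state as at the reactant end of the path. Take 100 steps computed alike whose labelled atoms bear about as much charge, signs aside, at the transition state: acetonitrile in the conductor-like model lowers the barrier in 46 of them, leaves it about the same in 36 and raises it in 18; this step is among the 46 with the lower barrier; in SMD acetonitrile lowers this step's barrier.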